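Structures in front of me: `O=C(C)N1N=C(C[C@H]1c1cc(N)[c:8]([O-:3])c(c1)OC)c1ccc(cc1)F.C[CH2:6][Br:9]>>c1cc(ccc1C1=NN([C@@H](C1)c1cc([c:8](c(c1)OC)[O:3][CH2:6]C)N)C(C)=O)F.[Br-:9]`.

The forecaster pictured O3 attacking C6 from the side opposite Br9 in one step. What happens here is a substitution of halide by an aryloxide. I read the drawing for myself now. O3 bears the negative charge and sits on C8 of the ring. A methoxy group and an amino group stand on the two ring carbons beside C8. C6 is the methylene carbon of the bromoethane and carries Br9. O3-C6 forms and C6-Br9 breaks.

Back to the forecaster, one step at a time. The forecaster reasoned that this oxygen should be a much weaker nucleophile than an alkoxide because its charge would spread into the ring. It reasoned that the flanking oxygen and nitrogen substituents would pull on that ring through induction. The forecaster expected the large pyrazoline and acetyl framework to stabilise the charge further. The forecaster assumed that the amino group would hold O3 in a weak contact that must partly loosen at the saddle point. The forecaster expected a penalty from the methyl group on C6. It reasoned that the free energy barrier should lie close to the electronic one, since the partners would be associated beforehand. The forecaster guessed a figure for the barrier on those grounds.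

The forecaster expected a clearly exothermic step with less drive than for a hard alkoxide. The transition state should therefore be fairly central. The forecaster guessed a length for each of the two changing bonds from that.

I leave the forecast there and turn to the calculation. The neural network potential OrbMol v2 produced both energies and geometries. Before I touch an energy, energies are gas-phase free energy (low modes treated after Grimme, at 298 K and 1 atm), counted from the partners' complex, except where stated.

How high is the climb? The calculation returns a barrier that comes to 14.0 kcal/mol. The blind forecast of 18.0 kcal/mol for the barrier proved 4.0 kcal/mol too high. The path began from a single initial conformer.

Now the bonds at the transition state. Charges and Wiberg bond orders stem from GFN2-xTB. The saddle point carries a bond order of 0.31 for O3-C6 in the transition state, a bond order of 0.51 for C6-Br9 and a bond order of 1.30 for C8-O3. For the angle at C6, the optimised structure shows O3-C6-Br9 at 162° at the transition state.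

I take the distances one bond at a time. In the product I find O3-C6 at 1.46 Å at the path's product end, and the saddle point has an O3-C6 separation of 2.07 Å in the transition structure. The forecast of 2.00 Å for O3-C6 came out 0.07 Å too short.

The leaving bromine comes next. The reactant has C6-Br9 of length 1.98 Å at the reactant end, and the saddle point has C6-Br9 of length 2.45 Å at the transition state. The forecast of 2.36 Å for C6-Br9 turned out 0.09 Å too short. The potential was fitted to ωB97M-V in def2-TZVPD.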